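`O([C@H]1[C@@](O)([C@@H]2C[C@H]([C:1](=[CH2:7])C(OC)=O)CC[C@]2(CC1)C)C)C(C)=O.[C:2](C)(C)C`

The one bond to be made is C7-C2, and no bond has to be broken, in the reaction `O([C@H]1[C@@](O)([C@@H]2C[C@H]([C:1](=[CH2:7])C(OC)=O)CC[C@]2(CC1)C)C)C(C)=O.[C:2](C)(C)C>>O(C(=O)C)[C@H]1[C@@]([C@H]2[C@](CC1)(CC[C@H](C2)[C:1](C(OC)=O)[CH2:7][C:2](C)(C)C)C)(C)O`. C7-C1 becomes a single bond. The change drawn is an addition of a carbon radical at the methylene carbon of an alkene that bears a carbonyl group.

The groups around these atoms can be read off the drawing. C7 is the methylene end of the alkene and bears two hydrogens. C1 carries the ester group and is joined to a ring carbon of the substrate, a framework of two fused six-membered rings with an acetoxy group and a hydroxyl group elsewhere on it. C2 is the central carbon of the tert-butyl radical and bears three methyl groups. In the product, C2 is bonded to C7, and the radical centre is drawn on C1, which keeps the ester group.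

The drawing leaves two questions open about the geometry. How close are C7 and C2 in the transition structure? How much has C7-C1 changed there? The computed structure shows C7-C2 of length 2.33 Å at the transition state beside a C7-C1 distance of 1.35 Å at the saddle point. For comparison, the same alkene bond shows C7-C1 measuring 1.33 Å at the path's start and a C7-C1 distance of 1.49 Å at the end of the path. The new bond has C7-C2 measuring 1.56 Å in the path's last minimum.

The energy of the step remains open. How large is the barrier, and where does the step finish? As to energy, gas-phase electronic energy is meant, counted from the two partners' complex. OrbMol v2 (a neural network potential) gave energies and structures. The addition comes out with a barrier of 4.4 kcal/mol. The balance of the step is a -25.2 kcal/mol reaction energy between the two end minima. The barrier starts from a single conformer and arrangement of the partners, and a lower one may exist. The potential approximates ωB97M-V with def2-TZVPD.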